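The acetyl member: `CC(=O)[CH:2]=[N+:3]=[N-:6].FC(F)(F)[C:1]#[C:8]C(F)(F)F>>CC(=O)[C@H:2]1[N:3]=[N:6][C:8](C(F)(F)F)=[C:1]1C(F)(F)F`. The methyl member: `C[CH:2]=[N+:3]=[N-:6].FC(F)(F)[C:1]#[C:8]C(F)(F)F>>C[C@@H:2]1[N:3]=[N:6][C:8](C(F)(F)F)=[C:1]1C(F)(F)F`. As drawn, from left to right, either reaction is a 1,3-dipolar cycloaddition of a diazo compound to an alkyne.

What stays the same is the alkyne. In both reactions it is a short linear molecule, C1 and C8 joined by a triple bond, with a trifluoromethyl group on each of these two carbons. The other partner is in both cases a diazo compound, a three-atom chain of C2, N3 and N6 with a formal plus charge on N3 and a formal minus charge on N6. C2 carries one hydrogen and one further group. Two bonds form: C2-C1 joins the diazo carbon to one alkyne carbon, and N6-C8 joins the end nitrogen to the other. No bond breaks outright. C2-N3 drops to a single bond, and C1-C8 drops to a double bond.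

The one thing changed is the further group on C2. In the acetyl member it is an acetyl group, a ketone carbonyl with its own methyl, and the diazo compound is diazoacetone. In the methyl member it is a plain methyl group, and the diazo compound is diazoethane. Either way the group sits directly on C2, an atom that gains a bond.

Each product is a ring of five atoms, running C2, N3, N6, C8, C1, with a double bond between N3 and N6 and another between C8 and C1. Both trifluoromethyl groups stay on the ring, and C2 ends up with four single bonds, holding its hydrogen and the acetyl or methyl group.

Electronic energy and the gas phase apply to every barrier here; either member's barrier starts from the separated molecules; at 1.0 kcal/mol or less a gap counts as too close to call; no structure is optimised anew for either level: the geometries are those of B3LYP-D3(BJ)/def2-SVP. At M06-2X/def2-TZVP the barrier is 12.3 kcal/mol for the acetyl member and 3.5 kcal/mol for the methyl member: the two lie 8.8 kcal/mol apart, and the methyl member has the lower barrier. At ωB97M-V/def2-TZVP the calculation gives 10.7 kcal/mol for the acetyl member and 2.8 kcal/mol for the methyl member, a gap of 7.9 kcal/mol with the methyl member as the lower. Going from M06-2X/def2-TZVP to ωB97M-V/def2-TZVP, the barrier of the acetyl member moves by -1.6 kcal/mol, that of the methyl member by -0.7 kcal/mol; the gap, the methyl member's barrier less the acetyl member's, goes from -8.8 kcal/mol to -7.9 kcal/mol: a move of 0.9 kcal/mol. With 412 pairs of 386 reactions of this class counted, the sizes of the moves have these medians: 1.7 kcal/mol for a barrier, 0.2 kcal/mol for a gap; for eight of ten gaps the move is 0.5 kcal/mol or less; among the 314 pairs with a called gap at M06-2X/def2-TZVP the order is the same at ωB97M-V/def2-TZVP for 297, the other way round for none and too close to call for 17; this pair is one of those counted. With a further pair of the class in view, the gap at M06-2X/def2-TZVP carries over to ωB97M-V/def2-TZVP as it is, within 0.5 kcal/mol in eight cases of ten; the barriers themselves move at least twice as far: 1.7 kcal/mol in the median against 0.2 kcal/mol; the 0.5 kcal/mol comes from the spread of the gaps' moves and says nothing of the error of either level. This pair's own move of the gap, 0.9 kcal/mol, lies beyond the 0.5 kcal/mol that covers eight cases of ten; the methyl member has the lower barrier at M06-2X/def2-TZVP and at ωB97M-V/def2-TZVP alike: the order holds.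

How often such an estimate holds was counted on some computed cases of the class; for further cases it may hold less often.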